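The bonds to be made and broken can be read off the reaction as drawn, `C[c:11]1[n:1][n:10][cH:2][n:7][n:5]1.FC(F)(F)[CH:9]=[CH2:6]>>C[C@@:11]12[N:1]=[N:10][C@@H:2]([N:7]=[N:5]1)[CH2:6][C@@H:9]2C(F)(F)F`: C11-C9 and C2-C6 form, and nothing breaks outright. C9-C6 drops to a single bond. The ring bonds C11-N5, N7-C2, C11-N1 and N10-C2 drop to a single bond each, and N5-N7 and N1-N10 rise to a double bond each.

What does each partner bring? One molecule, `C[c:11]1[n:1][n:10][cH:2][n:7][n:5]1`, is a six-membered ring of four nitrogens and two carbons: C11 carries the methyl group and C2 carries a hydrogen. The other, `[CH2:6]=[CH:9]C(F)(F)F`, has its trifluoromethyl group on C9 and a methylene end at C6. In the product, `C[C@:11]12[N:1]=[N:10][C@H:2]([CH2:6][C@@H:9]1C(F)(F)F)[N:7]=[N:5]2`, C11 and C2 are joined by three bridges of two atoms each: N1 and N10, N5 and N7, C9 and C6.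

As drawn, from left to right, this step is a Diels-Alder reaction of an azine with an alkene.

Where do the energies come from? The saddle point and the minima on both sides were optimised at B3LYP-D3(BJ)/def2-SVP, and every other level here is a single point on those geometries. How high is the barrier at each level, what is the reaction energy at each, and how large is each shift?

What follows is electronic energy at B3LYP-D3(BJ)/def2-SVP in the gas phase wherever nothing else is named, with each barrier counted from the separated molecules. The step has a barrier in electronic energy above the separated molecules at B3LYP-D3(BJ)/def2-SVP in the gas phase that comes to 12.3 kcal/mol.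

The same structures now pass through the other levels, beginning with the two on the same basis set. The calculation returns a barrier in electronic energy above the separated molecules at B3LYP/def2-SVP//B3LYP-D3(BJ)/def2-SVP in the gas phase that comes to 21.8 kcal/mol. Next in line stands a barrier in electronic energy above the separated molecules at ωB97X-D/def2-SVP//B3LYP-D3(BJ)/def2-SVP in the gas phase that comes to 15.5 kcal/mol. The remaining level, on its own basis set, brings a barrier in electronic energy above the separated molecules at ωB97M-V/def2-TZVP//B3LYP-D3(BJ)/def2-SVP in the gas phase that comes to 17.2 kcal/mol.

Now the reaction energies, in the same order. The step starts from a -22.8 kcal/mol reaction energy in electronic energy between the separate, relaxed molecules of the two sides at B3LYP-D3(BJ)/def2-SVP in the gas phase. Beside it stands a -13.8 kcal/mol reaction energy in electronic energy between the separate, relaxed molecules of the two sides at B3LYP/def2-SVP//B3LYP-D3(BJ)/def2-SVP in the gas phase. Then comes a -27.7 kcal/mol reaction energy in electronic energy between the separate, relaxed molecules of the two sides at ωB97X-D/def2-SVP//B3LYP-D3(BJ)/def2-SVP in the gas phase. The list closes with a -25.1 kcal/mol reaction energy in electronic energy between the separate, relaxed molecules of the two sides at ωB97M-V/def2-TZVP//B3LYP-D3(BJ)/def2-SVP in the gas phase.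

How large is each shift against the level of the geometry? The dispersion term has a shift of its own, and it comes first. At B3LYP-D3(BJ)/def2-SVP, in electronic energy, the D3(BJ) dispersion term lowers the barrier, counted from the separated molecules, by 9.5 kcal/mol.

Then the level on the same basis set. In electronic energy in the gas phase, the change from B3LYP-D3(BJ)/def2-SVP to ωB97X-D/def2-SVP//B3LYP-D3(BJ)/def2-SVP raises the barrier, counted from the separated molecules, by 3.2 kcal/mol.

One level remains. In electronic energy in the gas phase, the change from B3LYP-D3(BJ)/def2-SVP to ωB97M-V/def2-TZVP//B3LYP-D3(BJ)/def2-SVP raises the barrier, counted from the separated molecules, by 4.9 kcal/mol.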